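`CC[C:2](/[CH:9]=[N:7]/c1ccc(C(C)=O)cc1)=[N+:1]=[N-:4]`

Bonds to make and break: N7-N4 is the one new bond in `CC[C:2](/[CH:9]=[N:7]/c1ccc(C(C)=O)cc1)=[N+:1]=[N-:4]>>CC[c:2]1[cH:9][n:7](-c2ccc(C(C)=O)cc2)[n:4][n:1]1`, and none is drawn as breaking. As drawn, from left to right, this step is a ring closure of an alpha-diazoimine to a 1,2,3-triazole. Note to self, read the reactant along its chain: N4, N1, C2, C9, N7. N4 is the terminal nitrogen of the diazo unit and carries the formal negative charge, while N1, its neighbour, carries the formal positive charge. The diazo unit sits on C2, which also bears an ethyl group and is joined by a single bond to C9. C9 has one hydrogen and a double bond to N7, the imine nitrogen. N7 bears a benzene ring, and on that ring an acetyl group stands para to N7. N4 and N7 are the two ends of the chain, so joining them closes a ring. In a drawing with localised bonds, N7-C9 and C2-N1 drop to single bonds and C9-C2 rises to a double bond. New in the product: a five-membered ring closed by N7-N4, no formal charge on any atom, and N7 now bonded to C9, N4 and the benzene ring. Both barriers are electronic energies in the gas phase, counted from the minimum at the reactant end of the path, on geometries from B3LYP-D3(BJ)/def2-SVP. Between B3LYP-D3(BJ)/def2-SVP and ωB97M-V/def2-TZVP this step's barrier moves by +2.2 kcal/mol: from 7.0 kcal/mol to 9.2 kcal/mol. The median move among 39 steps of its class computed alike is +2.3 kcal/mol; the middle eight tenths reach from +2.0 kcal/mol to +2.3 kcal/mol: this step lies inside that span. The ωB97M-V/def2-TZVP barrier of a next step computed alike is estimated from its B3LYP-D3(BJ)/def2-SVP barrier by adding the class's median, and 0.3 kcal/mol is the allowance: for eight of ten or more of the counted steps the allowance was enough. Before anything is added, this step's two barriers stand 2.2 kcal/mol apart; the sum with the median, 9.3 kcal/mol, is 0.1 kcal/mol off, within the allowance. This step does not belong to the 39 steps counted.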